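Take a look at the step as drawn: `COC[C:3]([C-:4](C#N)[N+:7](C)=[CH2:2])=[O:9]>>COC[C:3]1=[C:4](C#N)[N:7](C)[CH2:2][O:9]1`. The step drawn here, read from left to right, is a ring closure of an acyl azomethine ylide to a 4-oxazoline.

Start with what you can read off the structures. What sits on C4? You find a cyano group, the acyl carbon C3 and the nitrogen N7, and C4 carries the formal negative charge. N7 bears the formal positive charge and a methyl group, and it is double-bonded to C2, a methylene end with two hydrogens. C3 holds the carbonyl oxygen O9 and a methoxymethyl group. Which bond is new? C2-O9 forms, joining the methylene end to the carbonyl oxygen. And the bonds next to it? N7-C2 drops to a single bond. C3-O9 drops to a single bond too, and C4-C3 rises to a double bond. Where have the formal charges gone? The product is a neutral molecule, and you see them on neither C4 nor N7. Now count the atoms of its ring: O9, C2, N7, C4 and C3 make a five-membered ring.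

Every structure stays as optimised in the gas phase; a solvent model changes the energy alone; barriers are told in electronic energy, at B3LYP-D3(BJ)/def2-SVP; a barrier is counted from the reactant at its lowest located minimum. From a conductor-like polarizable continuum model of acetonitrile to the SMD (solvation model based on density) continuum model of acetonitrile this step's barrier goes from 9.7 kcal/mol to 8.9 kcal/mol: the change of model shifts the barrier by -0.8 kcal/mol. Taking the 43 counted steps of the class together, the median shift of the barrier is -0.5 kcal/mol; eight of ten lie between -0.7 kcal/mol and -0.4 kcal/mol; this step is one of the counted; it lies below that span. If a further step of this class is in question, the class's rule gives that step's barrier in the SMD model of acetonitrile as the one in the conductor-like model of acetonitrile less 0.5 kcal/mol, the margin being 0.2 kcal/mol, the span's greatest distance from the median; the margin takes up the spread of the shift: how near a continuum model comes to a real solvent is another matter. This step's barrier by the rule is 9.7 kcal/mol less 0.5 kcal/mol, which is 9.2 kcal/mol; the barrier computed in the SMD model of acetonitrile is 8.9 kcal/mol; the gap, 0.3 kcal/mol, lies outside the margin; without the 0.5 kcal/mol of the rule the gap is 0.8 kcal/mol.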